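Student: What happens in this step, `c1(C(/C=C/c2ncccc2)=O)ccc2c([c:2]1[O-:1])C=CC(C)(C)O2.c1cc(ccc1F)[CH2:5][Br:4]>>[CH2:5](c1ccc(F)cc1)[O:1][c:2]1c(C(/C=C/c2ccccn2)=O)ccc2OC(C)(C)C=Cc21.[Br-:4]`, and how high is its barrier?

Tutor: Let us read the drawing, one partner at a time. In the substrate, O1 carries the formal negative charge and sits on the ring carbon C2. One ring neighbour of C2 bears the carbonyl group of the side chain, and an alkene links that carbonyl group to a pyridine ring. The other ring neighbour of C2 is a ring-fusion carbon. In the fluorobenzyl bromide, C5 is a methylene carbon: it bears two hydrogens, Br4, and a benzene ring with fluorine para to C5.

What happens here is a halide displacement at carbon by an aryloxide.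

Now compare the two sides. O1-C5 is the new bond and C5-Br4 breaks, which leaves bromide as the second product. In the product, C5 bears O1 in place of Br4, and O1 stays on C2. That gives us several open questions. How long are the two reacting bonds at the saddle point? How far has each one changed there? What happens to the bond between O1 and its ring? Which partner gives electrons? And how high does the barrier lie?

Take the lengths. For the bond to bromine, the computation returns a C5-Br4 distance of 1.98 Å at the path's reactant end. The saddle point has lengths of 2.03 Å for O1-C5 and 2.51 Å for C5-Br4 at the saddle. The ether bond of the product shows O1-C5 measuring 1.46 Å at the path's product end.

Next, the bonding. A word on terms: bond orders (Wiberg) and charges come from GFN2-xTB. How far have the two reacting bonds changed at the transition state? The computed structure has an O1-C5 bond order of 0.30 at the saddle point and a C5-Br4 bond order of 0.45. Beside them stands a C2-O1 bond order of 1.32.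

Which partner gives electrons? The substrate has given up charge at the transition state, and the fluorobenzyl bromide has taken up charge at the saddle point.

That leaves your second question, the height of the step. One convention applies to the energy: values are gas-phase free energy (low modes treated after Grimme, 298 K, 1 atm), counted from the partners' complex, if nothing else is said. The neural network potential OrbMol v2 produced both energies and geometries. For this step, the computed climb comes out as a 16.5 kcal/mol barrier. The barrier is that of a single starting conformer. The potential approximates ωB97M-V/def2-TZVPD.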